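The bonds to be made and broken are read from the labelled atoms of the step: `COC(=O)[C:8](/[CH:7]=[N:4]/C1CCCC1)=[N+:5]=[N-:3]>>COC(=O)[c:8]1[cH:7][n:4](C2CCCC2)[n:3][n:5]1`.

The step drawn here, read from left to right, is a ring closure of an alpha-diazoimine to a 1,2,3-triazole.

Which bond is new, and which is gone? N4-N3 forms: the imine nitrogen joins the terminal nitrogen of the diazo unit, and this new bond closes the ring. The drawing marks no bond between two atoms as broken.

What is the molecule on the left? It is an open chain. C8 is the diazo carbon, with a double bond to N5, and N5 has a double bond to N3. N5 carries a formal positive charge and N3 a formal negative charge. A single bond joins C8 to C7, the imine carbon, and C7 has a double bond to N4.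

What is the molecule on the right? It is a five-membered ring of two carbon atoms and three nitrogen atoms, and it carries no formal charge.

What happens to the bonds already present? Written with alternating single and double bonds, the ring shows that C7-C8 rises to a double bond and N4-C7 drops to a single bond. The double bond between the diazo carbon and its nitrogen becomes a single bond.

What sits at the reacting atoms? N4 bears a cyclopentyl group, C8 bears the methyl ester group, and C7 bears one hydrogen.

Each reaction energy is the difference between the reactant and the product, each at its lowest located minimum: what the product side has, less what the reactant side has; throughout this class one molecule becomes another; energies, geometries and harmonic frequencies alike come from B3LYP-D3(BJ)/def2-SVP, gas phase. For this step the calculation gives a reaction energy of -18.1 kcal/mol in electronic energy and of -15.8 kcal/mol with zero-point energy: its correction is +2.3 kcal/mol. The correction is a change in zero-point energy, the energy that every vibration keeps even at absolute zero: no molecule is gained or lost here, so the correction reflects stiffer or softer vibrations, not more or fewer of them. Taking every class together, over 14,077 computed steps in which one molecule becomes another, none larger than 26 non-hydrogen atoms, the middle one of the corrections is 0.0 kcal/mol; four in five stay between -0.9 kcal/mol and +1.8 kcal/mol; for any such step of a class not counted here the electronic reaction energy stands as the estimate; margin 1.8 kcal/mol. For the 92 steps counted in this class alone the correction has a median of +2.1 kcal/mol and spans +1.8 kcal/mol to +2.5 kcal/mol in four cases of five; this step lies inside that range. Knowing the class sharpens the estimate: add 2.1 kcal/mol to the electronic reaction energy of a further step to reach the one with zero-point energy, margin 0.4 kcal/mol, that range's farthest reach from its median; the margins told here describe the correction's spread, not the reaction energy's accuracy. This step by the coarser rule: -18.1 kcal/mol unchanged, against -15.8 kcal/mol from the calculation, a gap of 2.3 kcal/mol, outside that rule's margin of 1.8 kcal/mol. With the class known, -18.1 kcal/mol plus 2.1 kcal/mol comes to -16.0 kcal/mol, which leaves 0.2 kcal/mol to the computed -15.8 kcal/mol, inside the class's margin of 0.4 kcal/mol; of the two the class's rule lands nearer.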